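What could the forecaster see, and what not? It had the structures, the bonds that change, the level and the medium. It had no length, no bond order and no energy. The structures are these: `Cl/[CH:4]=[CH:5]/[CH:9]=[O:7].CO[CH:2]=[CH2:6]>>CO[C@@H:2]1[O:7][CH:9]=[CH:5][C@H:4](Cl)[CH2:6]1`.

As drawn, from left to right, this step is a hetero-Diels-Alder reaction of a heterodiene with an alkene.

Partner A is `[O:7]=[CH:9]/[CH:5]=[CH:4]/Cl`, which bears C4, C5, O7 and C9, and partner B is `[CH2:6]=[CH:2]OC`, which bears C2 and C6. C4 bears the chlorine and C2 bears the methoxy group. Two bonds form, C4-C6 and O7-C2, and the product is a six-membered ring containing O7. C5-C9 rises to a double bond. C4-C5 drops to a single bond, C9-O7 drops to a single bond and C6-C2 drops to a single bond. The drawing stops there. It is silent on how far each change has gone at the top of the path, and on how high that top stands. So three things have to be known: the length of each new bond at the transition state, the position of that state along the path, and the barrier.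

The forecaster reasoned that partner A would be the electron-poor component and partner B the electron-rich one. It argued that the methoxy oxygen would push density onto C6. The forecaster thought that C6 would attack C4, and that C2 would stay loosely bound to O7. The forecaster judged that the cation-like centre at C2 would need little bonding to O7. C4-C6 was therefore expected to be the advanced bond, while O7-C2 should stay long. The forecaster concluded that one unformed bond and a modestly distorted partner A would make the transition state early. For the barrier it reasoned from polar reactions of this pairing, counting from the van der Waals complex of the two partners. It thought the chlorine on C4 should help slightly by adding electrophilicity.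

Now to the calculation. Is there a genuine saddle point to speak of? The optimised structure has a single imaginary frequency of 510i cm-1, and the path runs in one stage.

How long is the carbon-carbon bond at that point? The saddle point has C4-C6 measuring 1.97 Å at the transition state, beside C4-C6 measuring 1.53 Å at the product end of the path. The blind forecast of 2.05 Å for C4-C6 at the transition state proved 0.08 Å too long, which counts as a hit.

And the carbon-oxygen bond? The computed geometry has O7-C2 measuring 2.40 Å, beside O7-C2 measuring 1.44 Å at the product end of the path. The blind forecast of 2.60 Å for O7-C2 at the transition state proved 0.20 Å too long.

The next thing to ask for is the bond orders. Charges are IAO charges and bond orders are Wiberg bond orders in the IAO basis, at B3LYP-D3(BJ)/def2-SVP. The saddle point carries a bond order of 0.52 for C4-C6 at the transition state, and next to it a bond order of 0.17 for O7-C2. What of the bonds that are being rewritten inside each partner? Partner A shows a bond order of 1.36 for C5-C9, a bond order of 1.34 for C4-C5 and a bond order of 1.53 for C9-O7. Partner B shows a bond order of 1.39 for C6-C2.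

How far along the path does that place the structure? C4-C6 has covered 51% of the way to its product bond order, and O7-C2 has covered 19% of the way to its product bond order. The two forming bonds have made 35% of their change in bond order on average. The same structure has a synchronicity of 0.53 at the transition state. What does the motion across the saddle point consist of? Of the stretching of the two forming bonds in the imaginary mode, C4-C6 makes up 88%. The blind forecast that the transition state would be early holds: this is an early transition state.

That leaves the energies, and the convention has to be fixed before any of them counts: what follows is electronic energy at ωB97M-V/def2-TZVP on geometries from B3LYP-D3(BJ)/def2-SVP in the gas phase, with each barrier counted from the complex of the two partners, wherever nothing else is named. Which pair of frontier orbitals stands closer? The gap from the HOMO of partner A to the LUMO of partner B at B3LYP-D3(BJ)/def2-SVP, 8.0 eV, is larger than the gap from the HOMO of partner B to the LUMO of partner A at B3LYP-D3(BJ)/def2-SVP, 3.9 eV.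

What does it cost to bring the partners into their transition-state shapes, and what do they get back from each other? The 18.8 kcal/mol of electronic energy to distort partner A, the 11.2 kcal/mol of electronic energy to distort partner B and the electronic interaction energy of -18.9 kcal/mol between them add up to the barrier of 11.1 kcal/mol in electronic energy above the separated molecules at B3LYP-D3(BJ)/def2-SVP in the gas phase.

What does the step yield over its whole length? The calculation gives a reaction energy of -32.5 kcal/mol at ωB97M-V/def2-TZVP//B3LYP-D3(BJ)/def2-SVP in the gas phase, in electronic energy, between the minima at the two ends of the path.

The last question is the height of the climb out of the complex. Here the computed answer is a 19.6 kcal/mol barrier at ωB97M-V/def2-TZVP//B3LYP-D3(BJ)/def2-SVP in the gas phase, in electronic energy, above the complex of the two partners. The blind forecast of 21.0 kcal/mol for the barrier in electronic energy above the complex of the two partners at ωB97M-V/def2-TZVP//B3LYP-D3(BJ)/def2-SVP in the gas phase proved 1.4 kcal/mol too high, which counts as a hit.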